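Take the step as drawn, `C[C:2]1=[CH:8][CH2:9][C:5](c2ccccc2F)=[CH:10][CH2:1]1>>C[c:2]1[cH:8][cH:9][c:5](-c2ccccc2F)[cH:10][cH:1]1.[H][H]`: the bond H9-H1 has to be made, and the bonds C9-H9 and C1-H1 have to be broken. That makes one bond formed and two bonds broken, and the same two hydrogens stand in all three.

What does the starting ring look like? It is a cyclohexadiene, a ring of six carbons. C8-C2 and C10-C5 are its double bonds, and C9 and C1 are its two methylene carbons. C2 carries a methyl group; C5 carries a fluorophenyl group, with the fluorine on the carbon next to the link.

Where do the two hydrogens sit? H9 sits on C9 and H1 on C1. Walk from C9 through C5 and C10 and you reach C1; walk the other way through C8 and C2 and you reach C1 as well. The two carbons stand opposite each other in the ring, and the new bond H9-H1 joins hydrogens from these opposite carbons.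

What becomes of the ring? Count its hydrogens: six on the cyclohexadiene, four on the product ring, and the missing two are H9 and H1. C9 and C1 each keep one hydrogen, and the ring becomes a benzene ring. So C9-C8, C9-C5, C2-C1 and C1-C10, single as drawn in the diene, gain double-bond character, and C8-C2 and C10-C5, double as drawn, give up double-bond character. No bond to the methyl group or to the fluorophenyl ring is made or broken.

How high is the climb to the saddle point between these structures?

No structure was relaxed in a solvent: each number there rests on single points at the gas-phase geometries and is set against the gas phase; energies are electronic, at B3LYP-D3(BJ)/def2-SVP, the barrier counted from the minimum at the reactant end of the path; 0.5 kcal/mol or less counts as about the same.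

For the pairing of H9 with H1 and the loss of both from the ring, the calculation finds a barrier of 46.1 kcal/mol in the gas phase.

This saddle point lies between the cyclohexadiene and the pair of products, the biaryl and the hydrogen molecule.

With the conductor-like model, acetonitrile lowers the barrier by 0.5 kcal/mol; toluene lowers it by 0.3 kcal/mol: both count as about the same as in the gas phase.

C5 carries the fluorophenyl group on both sides of the step.

With SMD, acetonitrile lowers the barrier by 0.3 kcal/mol; toluene leaves it unchanged to the tenth of a kcal/mol: both count as about the same as in the gas phase.

C2 carries its methyl group on both sides of the step as well.

The conductor-like model and SMD lie within 0.5 kcal/mol of each other in the barrier, for each solvent.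

By charge is meant the IAO charge.

The named atoms are the ring carbons C1, C2, C5, C8, C9 and C10 and the hydrogens H1 and H9; at them C1-H1 and C9-H9 break, H9-H1 forms, and the ring bonds C9-C8, C9-C5, C2-C1, C1-C10, C8-C2 and C10-C5 change their order.

At the transition state the named atoms bear 0.39 e less charge, signs aside, than at the reactant end of the path.

In every 100 steps computed alike whose named atoms bear over 0.10 e less charge, signs aside, at the transition state, acetonitrile in the conductor-like model lowers the barrier in 31, raises it in 34 and leaves it about the same in 35: this step belongs to the 35 with about the same barrier; in SMD acetonitrile leaves this step's barrier about the same.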